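`C[C@@H:4](Cc1ccccc1)[C:7](=O)[CH:6]=[N+:5]=[N-:3]`

Here are the bonds you have to deal with today: C4-C6 has to form, C4-C7 has to break, and C6-N5 has to break. Write the step on the board and read it with me: `C[C@@H:4](Cc1ccccc1)[C:7](=O)[CH:6]=[N+:5]=[N-:3]>>C[C@@H:4](Cc1ccccc1)[CH:6]=[C:7]=O.[N:5]#[N:3]`. The step drawn here, read from left to right, is a Wolff rearrangement.

Take the left side. C7 is a carbonyl carbon with two carbon neighbours, C4 and C6. C4 is a stereocentre: it carries a methyl group, a benzyl group and a hydrogen. C6 carries one hydrogen and the diazo unit, with N5 bonded to C6 and N3 at the end of the chain, N5 formally positive and N3 formally negative.

Now take the right side. C4 is bonded to C6, and it still has its methyl group, its benzyl group and its hydrogen. C7 keeps its oxygen, and C7-C6 rises to a double bond. N5 and N3 have left as a molecule of nitrogen, joined by a triple bond and attached to no carbon. Count the neighbours of C6 on each side, and you see the whole change: on the left C7, N5 and a hydrogen; on the right C7, C4 and a hydrogen. So C4 has moved from C7 over to C6, and C6 has given up N5.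

Two conventions come next. The charges are IAO charges and the bond orders are of Wiberg's kind, in the IAO basis. Barriers are counted from the minimum at the reactant end of the path; unless something else is named they are given in electronic energy, in the gas phase, at B3LYP-D3(BJ)/def2-SVP.

Now walk along the path with me. Keep your eye on C6-N5, and on C4-C6 beside it. At 26% of the stretch of the path in which the bonds change the electronic energy at B3LYP-D3(BJ)/def2-SVP in the gas phase is 40.8 kcal/mol above the minimum at the reactant end of the path, with C4-C6 at 2.31 Å (bond order 0.11), C4-C7 at 1.58 Å (0.82), C6-N5 at 1.95 Å (0.41).

Do the three bonds change together, or one after the other? Along the path C6-N5 changes before C4-C6, and along the path C6-N5 changes before C4-C7.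

Where does the transition state lie? The transition state lies at 34% of the stretch of the path in which the bonds change. And how high is it? The climb comes out as a barrier in electronic energy above the minimum at the reactant end of the path at B3LYP-D3(BJ)/def2-SVP in the gas phase that comes to 41.6 kcal/mol. Next to it stands a barrier in electronic energy above the minimum at the reactant end of the path at ωB97M-V/def2-TZVP//B3LYP-D3(BJ)/def2-SVP in the gas phase that comes to 33.3 kcal/mol.

What do you see at that saddle point if you compare C6-N5 with C4-C6? C6-N5 is further along than C4-C6 at the transition state. And C6-N5 against C4-C7? At the transition state, C4-C7 is less advanced than C6-N5. Would you call this transition state early or late? Judged by how far the bond changes have come at the transition state, 39% on average (under 40% early, over 60% late), the transition state is early; the per cent of the stretch says where it lies on the way, which is another measure.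

Now turn to C4-C7 and C4-C6, the two bonds at C4. At 50% of the stretch of the path in which the bonds change the electronic energy at B3LYP-D3(BJ)/def2-SVP in the gas phase is 39.3 kcal/mol above the minimum at the reactant end of the path, with C4-C6 at 2.09 Å (bond order 0.32), C4-C7 at 1.70 Å (0.61), C6-N5 at 2.39 Å (0.08). At 50% of that stretch the path is not yet at its end: the energy there lies 62.7 kcal/mol above the minimum at the product end of the path. The calculation puts the whole step at a reaction energy of -23.4 kcal/mol in electronic energy between the minima at the two ends of the path at B3LYP-D3(BJ)/def2-SVP in the gas phase. This step's reaction energy is better taken from ωB97M-V/def2-TZVP, which on the same geometries gives -33.4 kcal/mol.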